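The ring in which the bonds change belongs to this step: `N#CC[C:5](CC#N)=[S+:4][O-:1].FC(F)(F)C[C:8]#[CH:7]>>N#CC[C:5]1(CC#N)[S:4][O:1][C:8](CC(F)(F)F)=[CH:7]1`. At the saddle point the reacting atoms C5, S4, O1, C8 and C7 form a ring of five atoms. As drawn, from left to right, this step is a 1,3-dipolar cycloaddition of a sulfine (a thiocarbonyl oxide) to an alkyne.

Which bonds have to change? On the left, C5 carries two cyanomethyl groups and a double bond to S4, which bears a formal positive charge and is joined to O1 with its formal negative charge. The alkyne ends in C7, which carries hydrogen, and C8, which carries a methylene group with a trifluoromethyl group on it. Two bonds form: C5-C7 and O1-C8. C5-S4 drops to a single bond, and C7-C8, a triple bond on the left, is drawn as a double bond in the product. The formal charges are gone on the right.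

How high is the saddle point at the level where it was located? The saddle point and the minima on both sides were optimised at B3LYP-D3(BJ)/def2-SVP. For the energies, energies are given in electronic energy at B3LYP-D3(BJ)/def2-SVP in the gas phase, unless something else is named, and a barrier is counted from the separated molecules. The calculation gives this step a 10.2 kcal/mol barrier in electronic energy above the separated molecules at B3LYP-D3(BJ)/def2-SVP in the gas phase. For the step as a whole it gives a -66.9 kcal/mol reaction energy in electronic energy between the separate, relaxed molecules of the two sides at B3LYP-D3(BJ)/def2-SVP in the gas phase.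

What do other levels make of these structures? A single point on the optimised structures yields a 19.9 kcal/mol barrier in electronic energy above the separated molecules at ωB97M-V/def2-TZVP//B3LYP-D3(BJ)/def2-SVP in the gas phase. Between the two sides it yields a -55.8 kcal/mol reaction energy in electronic energy between the separate, relaxed molecules of the two sides at ωB97M-V/def2-TZVP//B3LYP-D3(BJ)/def2-SVP in the gas phase. Going from B3LYP-D3(BJ)/def2-SVP to ωB97M-V/def2-TZVP//B3LYP-D3(BJ)/def2-SVP, in electronic energy in the gas phase, raises the barrier, counted from the separated molecules, by 9.7 kcal/mol.

And with another functional and another basis set, ωB97X-D/6-311+G(d,p)? Here the saddle point comes out with a 17.2 kcal/mol barrier in electronic energy above the separated molecules at ωB97X-D/6-311+G(d,p)//B3LYP-D3(BJ)/def2-SVP in the gas phase. The two sides are separated by a -63.3 kcal/mol reaction energy in electronic energy between the separate, relaxed molecules of the two sides at ωB97X-D/6-311+G(d,p)//B3LYP-D3(BJ)/def2-SVP in the gas phase. Going from B3LYP-D3(BJ)/def2-SVP to ωB97X-D/6-311+G(d,p)//B3LYP-D3(BJ)/def2-SVP, in electronic energy in the gas phase, raises the barrier, counted from the separated molecules, by 7.0 kcal/mol.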